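`Cl[C:5]([CH:4]=[CH2:6])=[CH2:2].CO/[CH:7]=[CH:3]/C=O`

C6 and C2, the two methylene ends of the diene `Cl[C:5]([CH:4]=[CH2:6])=[CH2:2]`, must each gain a new bond to one of the two alkene carbons of `CO/[CH:7]=[CH:3]/C=O`, C3 and C7. No bond has to break outright. Within the diene, C4-C5 rises to a double bond, while C6-C4 drops to a single bond and C5-C2 drops to a single bond; in the other molecule, C7-C3 drops to a single bond. C5 carries the chlorine, C7 the methoxy group and C3 the formyl group.

Two pairings of these carbons are possible. In the meta pairing, C6-C7 forms and C2-C3 forms, giving `CO[C@@H:7]1[CH2:6][CH:4]=[C:5](Cl)[CH2:2][C@H:3]1C=O`. In the para pairing, C6-C3 forms and C2-C7 forms, giving `CO[C@@H]1CC(Cl)=CC[C@H]1C=O`. Both products are six-membered rings with one double bond, and they differ in where the chlorine stands on the ring. Each pairing can go by two names, exo or endo, and that makes four paths: exo meta, exo para, endo para and endo meta. In all four transition states the formyl group is s-cis to the reacting C7-C3 double bond, and in each the reacting atoms form a ring of six atoms.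

Three questions stay open. Does the pairing of the carbons separate the barriers, or the name exo or endo, or neither? Which new bond has come further at each transition state? And where on its path does each transition state stand?

By bond order is meant the Wiberg bond order in the IAO basis, by charge the IAO charge, at B3LYP-D3(BJ)/def2-SVP. Taking the paths in the order named above, the optimised structures show C6-C7 at 2.05 Å and C2-C3 at 2.32 Å at the transition state of the exo meta path. Next stands C6-C3 at 2.53 Å and C2-C7 at 1.95 Å at the transition state of the exo para path. The endo structures then have C6-C3 at 2.47 Å and C2-C7 at 2.00 Å at the transition state of the endo para path, and C6-C7 at 2.05 Å and C2-C3 at 2.35 Å at the transition state of the endo meta path.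

How high does each path stand? What follows is electronic energy at ωB97M-V/def2-TZVP on geometries from B3LYP-D3(BJ)/def2-SVP in the gas phase wherever nothing else is named, with each barrier counted from the separated molecules. The calculation gives a 24.2 kcal/mol barrier in electronic energy above the separated molecules at ωB97M-V/def2-TZVP//B3LYP-D3(BJ)/def2-SVP in the gas phase on the exo meta path. Its para counterpart comes to a 24.2 kcal/mol barrier in electronic energy above the separated molecules at ωB97M-V/def2-TZVP//B3LYP-D3(BJ)/def2-SVP in the gas phase on the exo para path. The endo structures open with a 24.9 kcal/mol barrier in electronic energy above the separated molecules at ωB97M-V/def2-TZVP//B3LYP-D3(BJ)/def2-SVP in the gas phase on the endo para path. The remaining member has a 25.4 kcal/mol barrier in electronic energy above the separated molecules at ωB97M-V/def2-TZVP//B3LYP-D3(BJ)/def2-SVP in the gas phase on the endo meta path. The series as a whole spans a range of 1.2 kcal/mol between the lowest and the highest value of the barrier in electronic energy above the separated molecules at ωB97M-V/def2-TZVP//B3LYP-D3(BJ)/def2-SVP in the gas phase in the series.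

Consider the two exo paths, which differ in the pairing alone: the barrier in electronic energy above the separated molecules at ωB97M-V/def2-TZVP//B3LYP-D3(BJ)/def2-SVP in the gas phase of the exo para path and that of the exo meta path lie 0.0 kcal/mol apart, which counts as about the same. On these numbers, the exo meta path and the exo para path lie too close to name a winner. Now hold the meta pairing and change the name: going from the endo meta path to the exo meta path lowers the barrier in electronic energy above the separated molecules at ωB97M-V/def2-TZVP//B3LYP-D3(BJ)/def2-SVP in the gas phase by 1.2 kcal/mol, from 25.4 kcal/mol to 24.2 kcal/mol. With the endo name and the pairing changed, the barrier in electronic energy above the separated molecules at ωB97M-V/def2-TZVP//B3LYP-D3(BJ)/def2-SVP in the gas phase on the endo para path, 24.9 kcal/mol, and that on the endo meta path, 25.4 kcal/mol, are about the same.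

Do the two products differ in energy from the separated molecules? In rising order of the reaction energy in electronic energy between the separate, relaxed molecules of the two sides at ωB97M-V/def2-TZVP//B3LYP-D3(BJ)/def2-SVP in the gas phase: the endo meta path, -38.9 kcal/mol, and the endo para path, -38.9 kcal/mol, and the exo meta path, -38.9 kcal/mol, and the exo para path, -38.9 kcal/mol, about the same.

The transition states can now be set apart by their new bonds. At the transition state of the exo para path, C2-C7 is further along than C6-C3. In the endo structures, C2-C7 is further along than C6-C3 at the transition state of the endo para path. Likewise, at the transition state of the endo meta path, C6-C7 is further along than C2-C3. For the remaining structure the two lengths stand side by side: C6-C7 at the transition state of the exo meta path, 2.05 Å, is shorter than C2-C3, 2.32 Å.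

As to the place of each structure on its path, the transition state of the exo meta path is central, while the transition state of the exo para path is early. On the endo side, the transition state of the endo para path is early, and the transition state of the endo meta path is early.

One further pair of barriers can be set beside those of the exo paths. The first is a 17.0 kcal/mol barrier in electronic energy above the separated molecules at B3LYP-D3(BJ)/def2-SVP in the gas phase on the exo meta path. The second is a 17.2 kcal/mol barrier in electronic energy above the separated molecules at B3LYP-D3(BJ)/def2-SVP in the gas phase on the exo para path.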